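`C[C:7](C)=[O+:5][O-:4].[OH2:1]>>C[C:7](C)([O:5][OH:4])[OH:1]`

`C[C:7](C)=[O+:5][O-:4].CC(C)(C)[OH:1]>>CC(C)(C)[O:1][C:7](C)(C)[O:5][OH:4]`

One class holds both reactions shown: taken from left to right as drawn, either one is an addition of the O-H bond of a single water or alcohol molecule across a carbonyl oxide, computed in the gas phase.

Between the two reactions one thing is changed: the group on O1, a hydrogen atom in the hydrogen member and a tert-butyl group in the tert-butyl member. On the left-hand side of each reaction stand two separate molecules. The first is common to both members: the carbonyl oxide, in which C7 carries two methyl groups and a double bond to O5, and O5 is joined to O4, with a formal positive charge on O5 and a formal negative charge on O4. The second is water in the hydrogen member and tert-butyl alcohol in the tert-butyl member, with H1 on O1. On the right-hand side of each reaction stands a single neutral molecule. It has two bonds that the left-hand side lacks: C7-O1 and O4-H1. The O1-H1 bond is gone, and C7-O5 drops to a single bond. C7 now carries both O1 and O5, and the chain from O5 ends in O4 and H1. The changed group sits directly on O1, an atom whose bonds change, on both sides: on the left beside H1, on the right separated from C7 by O1 alone.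

One definition serves both members: right-hand side less left-hand side, taken between the separate, relaxed molecules of the two sides; reactants and products keep their gas-phase structures, and the solvent model is applied to these in a single-point calculation; two reaction energies within 1.0 kcal/mol of each other are too close to call; otherwise the more negative one is named as the lower; neither the kind of energy nor the level changes: each number is an electronic reaction energy at B3LYP-D3(BJ)/def2-SVP.

The hydrogen member has a reaction energy of -44.1 kcal/mol in the gas phase, the tert-butyl member one of -38.2 kcal/mol; the two differ by 5.9 kcal/mol, with the hydrogen member the lower.

Taken in a conductor-like polarizable continuum model of acetonitrile, the reaction energy is -36.5 kcal/mol in the hydrogen member's case and -30.9 kcal/mol in the tert-butyl member's, so that the hydrogen member lies 5.6 kcal/mol lower.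

The difference, the tert-butyl member's reaction energy less the hydrogen member's, is what a formal exchange would cost or give: the tert-butyl member's reaction forwards together with the hydrogen member's backwards.

The step from the gas phase to the conductor-like model of acetonitrile changes the reaction energy of the hydrogen member by +7.6 kcal/mol and that of the tert-butyl member by +7.3 kcal/mol: the difference goes from +5.9 kcal/mol to +5.6 kcal/mol, a change of 0.3 kcal/mol.

Within the class (156 counted pairs from 119 reactions), the median shift of a reaction energy is 6.6 kcal/mol in size, the median change of a difference 0.6 kcal/mol; eight in ten differences change by 1.5 kcal/mol or less; a lower member is named in the gas phase in 99 pairs; in the conductor-like model of acetonitrile that member stays lower in 91, gives way in none, and the call is too close in 8; this pair is one of the pairs counted for the class.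

In the case of one more pair from this class, the difference in the gas phase is kept as the estimate in the conductor-like model of acetonitrile, with 1.5 kcal/mol either way covering eight cases out of ten; the lower member stays the lower in 91 of 99 pairs that can be ranked; single reaction energies are shifted at least twice as much, 6.6 kcal/mol against 0.6 kcal/mol in the median; agreement between the two settings is counted; the accuracy of the continuum model is a separate matter.

In this pair the difference changes by 0.3 kcal/mol, within the rule's 1.5 kcal/mol; and the hydrogen member keeps the lower reaction energy from the gas phase to the conductor-like model of acetonitrile.

How often such an estimate holds was counted on some computed cases of the class; for further cases it may hold less often.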